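On seeing the reaction `[NH+:8]1([C@]([O-:4])([C@@]2(C[C@H](O)[C@@H]3[C@H]2[C@]3(C(O)=O)F)N)OCC(F)(F)F)CCCC1.[nH:3]1[c:10](=[O:7])cccc1>>FC(F)(CO[C@@]([N:8]1CCCC1)([OH:4])[C@@]1(N)[C@@H]2[C@@]([C@@H]2[C@@H](O)C1)(F)C(O)=O)F.c1ccc[c:10]([n:3]1)[OH:7]`, the forecaster thought of the separated charge on one carbon of the substrate. The drawing shows a proton relay through 2-pyridone that turns a zwitterionic tetrahedral adduct into the neutral one.

Both charged atoms of the substrate can be read from the drawing. N8 bears H8 and a positive charge, O4 bears a negative charge, and one carbon carries both of these atoms. The pyridone bears H3 on N3. In the products the former H3 sits on O4 and the former H8 sits on O7. The bonds O4-H3 and H8-O7 form, while N8-H8 and N3-H3 break.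

The forecaster reasoned that charge separation across the tetrahedral carbon would be very costly in the gas phase. The forecaster judged that removing it should be strongly favourable, even after paying for what the forecaster mistook for the less favoured tautomer of the pyridone; in the gas phase the free hydroxy form is in fact slightly the more stable. A low barrier should therefore be expected, with only limited reorganisation of the heavy atoms. The forecaster argued that O4 would remain far more basic than N3, even with the trifluoroethoxy group and the ammonium centre close by.

The same reasoning extended to the shape of the transition state. The forecaster expected H3 to shift toward O4 first, since that would relieve the most concentrated charge. N3-H3 should then be clearly stretched, with H3 roughly shared between N3 and O4. The forecaster reasoned that the pyridonate character built up in this manner would pull strongly on H8. H8 should stay nearer to N8, while O7 would draw close to it.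

Both energies and geometries were taken from the neural network potential OrbMol v2. Barriers start from the minimum at the start of the path, in gas-phase electronic energy; at the reactant end the molecules form a single complex. For the overall step the calculation returns a reaction energy that comes to 1.4 kcal/mol between the two end minima, with the products still together as one complex. At this level and between these minima, the guess of a strongly favourable step did not hold. The climb to the saddle point comes out as a barrier of 6.1 kcal/mol. The blind guess of 3.0 kcal/mol for the barrier ended up 3.1 kcal/mol too low. Just one starting arrangement and conformer of the partners was followed.

The geometry of the saddle point can now be taken bond by bond. Wiberg bond orders stem from GFN2-xTB. The nitrogen-hydrogen bond of the pyridone appears as N3-H3 measuring 1.05 Å at the path's reactant end, set beside N3-H3 at 1.52 Å at the transition state. The forecast of 1.30 Å for N3-H3 turned out 0.22 Å too short. The computed structure shows a bond order of 0.20 for N3-H3. For the two nitrogen-hydrogen bonds, N8-H8 at the saddle point, 1.19 Å, is shorter than N3-H3, 1.52 Å. The substrate's own bond appears as N8-H8 measuring 1.05 Å at the path's reactant end, and the saddle point gives it a bond order of 0.54 for N8-H8 at the transition state.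

On the oxygen atoms the picture is as follows. At O4 the product has O4-H3 measuring 0.99 Å in the path's last minimum, and the saddle point has O4-H3 at 1.05 Å in the transition state. The same structure carries a bond order of 0.66 for O4-H3. Within the pyridone the computed structure shows a bond order of 1.30 for O7-C10, and at the same oxygen it shows a bond order of 0.33 for H8-O7. The remaining distance appears as H8-O7 measuring 1.00 Å at the product end, set beside H8-O7 measuring 1.33 Å at the transition state. The guess of 1.40 Å for H8-O7 turned out 0.07 Å too long. The potential imitates ωB97M-V in def2-TZVPD. The energy of the saddle point was lowered by three tenths of a kcal/mol, a shift fitted to DFT on related steps. The electronic energies include no zero-point energy, and a hydrogen moves in this step. A hydrogen bond that is not drawn joins a hydroxyl hydrogen of the substrate to O4 at all three points.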